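`FC(F)(F)[C:4]1=[C:7](C(F)(F)F)[C@@:5]2(c3ccc(Br)cc3)O[C@@H:9]1[CH:1]=[CH:8]2>>FC(F)(F)[C:4]#[C:7]C(F)(F)F.Brc1ccc(-[c:5]2o[cH:9][cH:1][cH:8]2)cc1`

`COC(=O)C[C@:5]12O[C@H:9]([CH:1]=[CH:8]1)[C:4](C(F)(F)F)=[C:7]2C(F)(F)F>>COC(=O)C[c:5]1o[cH:9][cH:1][cH:8]1.FC(F)(F)[C:4]#[C:7]C(F)(F)F`

One class holds both reactions shown: taken from left to right as drawn, either one is a retro-Diels-Alder loss of an alkyne from a 7-oxanorbornadiene to a furan.

One thing differs between the two starting materials: the group on C5, a 4-bromophenyl group in the 4-bromophenyl member and a (methoxycarbonyl)methyl group in the (methoxycarbonyl)methyl member. On the left-hand side of each reaction stands one bridged bicyclic molecule. Its oxygen bridges C5 and C9, a double bond joins C1 and C8, and a second double bond joins C4 and C7, each of these last two carbons carrying a trifluoromethyl group. On the right-hand side stand two molecules. One is the alkyne, with C4 and C7 at its triple bond and a trifluoromethyl group on each of them, the same molecule in both reactions. The other is a furan whose ring is made of C5, C8, C1, C9 and the oxygen. In both members, two bonds are gone on the right-hand side: C5-C7 and C9-C4. No pair of atoms is newly bonded. C4-C7 rises to a triple bond, C5-C8 and C1-C9 each rise to a double bond, and C8-C1 drops to a single bond. The changed group sits directly on C5 on both sides, and C5 is an atom of both C5-C7 and C5-C8. In the 4-bromophenyl member a ring carbon is attached to C5, and the bromine sits further off, at the ring position opposite that carbon. In the (methoxycarbonyl)methyl member a methylene carbon is attached to C5, and the ester group, further off, is attached to that methylene.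

For both members the reaction energy is taken between the separate, relaxed molecules of the two sides, right-hand side less left-hand side; structures are not part of the comparison: reactants and products are those of B3LYP-D3(BJ)/def2-SVP, and so are the harmonic frequencies; the level B3LYP-D3(BJ)/def2-SVP and the gas phase are common to the four reaction energies; lower means more negative or less positive, and a lower member is named only where the two differ by more than 1.0 kcal/mol; the conditions behind a free energy are an ideal gas at 1 atm for each molecule, and 298.15 K; where one molecule becomes two, vibration is traded for the free motion of a further molecule, and the entropy so gained puts the reaction energy in free energy below the electronic one.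

The 4-bromophenyl member's reaction energy in electronic energy amounts to 19.9 kcal/mol, the (methoxycarbonyl)methyl member's to 25.8 kcal/mol: the 4-bromophenyl member is lower in reaction energy by 5.9 kcal/mol.

In free energy the reaction energy of the 4-bromophenyl member is 2.9 kcal/mol and that of the (methoxycarbonyl)methyl member 7.9 kcal/mol: the 4-bromophenyl member is lower in reaction energy by 5.0 kcal/mol.

The difference, the (methoxycarbonyl)methyl member's reaction energy less the 4-bromophenyl member's, is what a formal exchange would cost or give: the (methoxycarbonyl)methyl member's reaction forwards together with the 4-bromophenyl member's backwards.

On going from electronic energy to free energy the reaction energy of the 4-bromophenyl member shifts by -17.0 kcal/mol, the one of the (methoxycarbonyl)methyl member by -17.9 kcal/mol: the difference goes from +5.9 kcal/mol to +5.0 kcal/mol, a change of 0.9 kcal/mol.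

For this class the count runs over 202 pairs, which draw on 157 reactions: a reaction energy shifts by 15.3 kcal/mol in the median, a difference by 0.3 kcal/mol (sizes only); eight in ten differences change by 1.3 kcal/mol at most; a lower member is named in electronic energy in 108 pairs; in free energy that member stays lower in 94, gives way in none, and the call is too close in 14; that count includes this pair.

Given a further pair from this class, take the difference in free energy to be its value in electronic energy: within 1.3 kcal/mol of that value eight times out of ten; of the 108 ranked pairs the ranking survives in 94; one reaction energy alone shifts by 15.3 kcal/mol in the median, at least double the 0.3 kcal/mol of a difference; the accuracy of the harmonic treatment is not what these counts test.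

Held against that rule, this pair's difference changes by 0.9 kcal/mol, within the rule's 1.3 kcal/mol; the ranking is the same both times: the 4-bromophenyl member lies lower in electronic energy and in free energy.

How often such an estimate holds was counted on some computed cases of the class; for further cases it may hold less often.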